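Both paths start from one and the same molecule, the carbene `C[O:5][C:1][CH2:2]OC(F)(F)F`. Read it from left to right: a methyl group on O5, O5 on C1, then C2, which carries the trifluoromethoxy group. C1 has only two bonds drawn, one to O5 and one to C2, and it carries no hydrogen. C2 has two hydrogens, and H2 is one of them.

Both paths also make the same change, written out for the Z-alkene case as `C[O:5][C:1][CH2:2]OC(F)(F)F>>C[O:5]/[CH:1]=[CH:2]\OC(F)(F)F`. H2 moves across from C2 to its neighbour C1. The bond H2-C1 forms and H2-C2 breaks in the same step, and C2-C1 rises to a double bond. The methoxy group and the trifluoromethoxy group stay attached throughout. Counting the atoms on both sides of the drawing shows nothing gained and nothing lost: the reactant and the two products are isomers.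

The double bond leaves one hydrogen and one oxygen group on each carbon. The two oxygen groups stand on the same side in the Z-alkene `CO/C=C\OC(F)(F)F` and on opposite sides in the E-alkene `CO/C=C/OC(F)(F)F`. The bonds drawn for the two paths are the same, and the paths go by the names of their products.

Three things are open. How far has H2 travelled at each transition state? How high is each barrier, and how far apart do the two stand? And what differs between the two transition states, given that the same hydrogen moves between the same two carbons?

By bond order is meant the Wiberg bond order in the IAO basis, by charge the IAO charge, at B3LYP-D3(BJ)/def2-SVP. Take the Z-alkene path. Its optimised transition state has lengths of 1.36 Å for H2-C1 and 1.32 Å for H2-C2 at the Z-alkene transition state. At the Z-alkene transition state, H2-C2 and H2-C1 are about equally far along. Now the E-alkene path, with the same hydrogen between the same two carbons. Here the optimised structure has lengths of 1.32 Å for H2-C1 and 1.34 Å for H2-C2 at the E-alkene transition state. At the E-alkene transition state, H2-C2 and H2-C1 are about equally far along. Where along the path do these two saddle points stand? The transition state is central in both paths.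

Now for the energies. The setting, unless another is named: electronic energy, ωB97M-V/def2-TZVP//B3LYP-D3(BJ)/def2-SVP, the gas phase, with a barrier measured from the reactant at its lowest located minimum. Side by side, from the Z-alkene path to the E-alkene path the barrier in electronic energy above the reactant at its lowest located minimum at ωB97M-V/def2-TZVP//B3LYP-D3(BJ)/def2-SVP in the gas phase goes up by 6.1 kcal/mol, from 19.8 kcal/mol to 25.9 kcal/mol. The Z-alkene path is favoured over the E-alkene path, of the paths computed. For comparison, the barrier in electronic energy above the reactant at its lowest located minimum at B3LYP-D3(BJ)/def2-SVP in the gas phase on the E-alkene path, 25.9 kcal/mol, is higher than that on the Z-alkene path, 18.8 kcal/mol.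

What about the alkenes themselves? The reaction energy in electronic energy between the reactant and the product, each at its lowest located minimum at ωB97M-V/def2-TZVP//B3LYP-D3(BJ)/def2-SVP in the gas phase on the E-alkene path, -46.2 kcal/mol, is lower than that on the Z-alkene path, -45.1 kcal/mol.

Back to the transition states, with the same atoms moving on both paths. The two paths are about the same in the H2-C2 distance and the charge on H2, all at the transition state. The differences lie elsewhere. Start with the bond being made, H2-C1. H2-C1 at the E-alkene transition state, 1.32 Å, is shorter than that bond at the Z-alkene transition state, 1.36 Å.

Then come the two carbons. C1 is the carbon that takes the hydrogen, and C2 is the one that gives it up. C1 carries the methoxy group through O5, and C2 carries the trifluoromethoxy group. What charge does each of these carbons have at the two transition states? The charge on C2 at the E-alkene transition state, 0.01 e, is more positive than that at the Z-alkene transition state, -0.05 e. The charge on C1 at the Z-alkene transition state, -0.08 e, is more positive than that at the E-alkene transition state, -0.13 e.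

Does the charge on C2 at the transition state go along with the barrier in this pair?

In this pair the lower barrier in electronic energy above the reactant at its lowest located minimum at ωB97M-V/def2-TZVP//B3LYP-D3(BJ)/def2-SVP in the gas phase goes with the more negative charge on C2 at the transition state.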